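Two bonds are at stake in `CCOC(=O)/[CH:7]=[CH:2]/[CH2:9][B:4]1OCCO1>>CCOC(=O)[C@@H:7]([CH:2]=[CH2:9])[B:4]1OCCO1`: B4-C9 breaks and B4-C7 forms. C7 carries the ester group on both sides of the arrow. On the left the boron ring sits on C9; on the right it shares C7 with the ester group. C2-C7 drops to a single bond and C9-C2 rises to a double bond.

The step drawn here, read from left to right, is a 1,3-borotropic shift of an allylboron compound.

What number belongs on the barrier? Does that number stay put when the kind of energy changes, or when the method changes on the same geometries? And where does the step end up in energy?

A barrier needs its terms stated, and they come here. Energies are given in electronic energy at ωB97M-V/def2-TZVP//B3LYP-D3(BJ)/def2-SVP in the gas phase, unless something else is named, and a barrier is counted from the reactant at its lowest located minimum. On those terms the step faces a barrier of 39.3 kcal/mol in electronic energy above the reactant at its lowest located minimum at ωB97M-V/def2-TZVP//B3LYP-D3(BJ)/def2-SVP in the gas phase.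

Zero-point energy comes in next. With it counted, the calculation arrives at a barrier of 38.3 kcal/mol in electronic energy with zero-point energy above the reactant at its lowest located minimum at ωB97M-V/def2-TZVP//B3LYP-D3(BJ)/def2-SVP in the gas phase. Enthalpy is the next kind, and here the step carries a barrier of 37.7 kcal/mol in enthalpy above the reactant at its lowest located minimum at ωB97M-V/def2-TZVP//B3LYP-D3(BJ)/def2-SVP in the gas phase. Going from electronic energy to enthalpy at B3LYP-D3(BJ)/def2-SVP in the gas phase lowers the barrier, counted from the reactant at its lowest located minimum, by 1.6 kcal/mol.

Then comes free energy, the kind I reach for when planning a reaction. Its harmonic form gives a barrier of 41.0 kcal/mol in free energy (harmonic, 1 atm) above the reactant at its lowest located minimum at ωB97M-V/def2-TZVP//B3LYP-D3(BJ)/def2-SVP in the gas phase. Going from electronic energy to free energy (harmonic, 1 atm) at B3LYP-D3(BJ)/def2-SVP in the gas phase raises the barrier, counted from the reactant at its lowest located minimum, by 1.7 kcal/mol.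

The soft vibrations can also be handled another way. The treatment of low modes after Grimme gives each vibration an entropy between that of a harmonic oscillator and that of a free rotor, closer to the rotor the softer the vibration, while zero-point energy and enthalpy stay harmonic. Treated like that, the step has a barrier of 39.7 kcal/mol in free energy (low modes after Grimme, 1 atm) above the reactant at its lowest located minimum at ωB97M-V/def2-TZVP//B3LYP-D3(BJ)/def2-SVP in the gas phase. Going from electronic energy to free energy (low modes after Grimme, 1 atm) at B3LYP-D3(BJ)/def2-SVP in the gas phase moves the barrier, counted from the reactant at its lowest located minimum, by 0.4 kcal/mol, which counts as about the same.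

The standard state is the last switch. On the other standard state, the harmonic treatment shows a barrier of 41.0 kcal/mol in free energy (harmonic, 1 M) above the reactant at its lowest located minimum at ωB97M-V/def2-TZVP//B3LYP-D3(BJ)/def2-SVP in the gas phase. The low-mode treatment, on that same standard state, shows a barrier of 39.7 kcal/mol in free energy (low modes after Grimme, 1 M) above the reactant at its lowest located minimum at ωB97M-V/def2-TZVP//B3LYP-D3(BJ)/def2-SVP in the gas phase.

Now leave the structures alone and change only the method used for their energies. With the saddle point and the minima on both sides kept as optimised at B3LYP-D3(BJ)/def2-SVP, the barrier in electronic energy above the reactant at its lowest located minimum in the gas phase comes to 40.4 kcal/mol at B3LYP-D3(BJ)/def2-SVP, 43.4 kcal/mol at B3LYP/6-31G(d), 42.5 kcal/mol at B3LYP-D3(BJ)/def2-TZVP, 38.7 kcal/mol at ωB97X-D/def2-SVP and 39.3 kcal/mol at ωB97M-V/def2-TZVP. Each of those can be read against the level that produced the geometries. Going through them in turn, set against B3LYP-D3(BJ)/def2-SVP, B3LYP/6-31G(d)//B3LYP-D3(BJ)/def2-SVP raises the barrier, counted from the reactant at its lowest located minimum, by 3.0 kcal/mol, both in electronic energy in the gas phase. The next comparison is of the same kind: set against B3LYP-D3(BJ)/def2-SVP, B3LYP-D3(BJ)/def2-TZVP//B3LYP-D3(BJ)/def2-SVP raises the barrier, counted from the reactant at its lowest located minimum, by 2.1 kcal/mol, both in electronic energy in the gas phase. A third sits beside them: set against B3LYP-D3(BJ)/def2-SVP, ωB97X-D/def2-SVP//B3LYP-D3(BJ)/def2-SVP lowers the barrier, counted from the reactant at its lowest located minimum, by 1.7 kcal/mol, both in electronic energy in the gas phase.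

Where does the step lead, with the boron ring on C7 and the double bond at C9-C2? The step has a reaction energy of 3.5 kcal/mol in electronic energy between the minima at the two ends of the path at ωB97M-V/def2-TZVP//B3LYP-D3(BJ)/def2-SVP in the gas phase. The same path also has a reaction energy of 4.2 kcal/mol in electronic energy between the minima at the two ends of the path at B3LYP-D3(BJ)/def2-SVP in the gas phase.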